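`CC(Cl)=[C:7]=[O:9].O=[C:1]=[CH:4]Br`

Chlorine and a methyl group share the carbon next to C7, while bromine and one hydrogen sit directly on C4. The first ketene is `CC(Cl)=[C:7]=[O:9]`: C7 is its central carbon, double-bonded to O9 on one side and to the chlorine- and methyl-bearing carbon on the other. The second is `O=[C:1]=[CH:4]Br`: C1 is its central carbon, with its own oxygen, and C4 is its terminal carbon. So both halogens stay off the two central carbons.

The product `C/C(Cl)=[C:7]1\[O:9][C:1](=O)[C@H:4]1Br` is drawn with a four-membered ring. Going round it one meets C7, O9, C1 and C4, and then C7 again. Two bonds form, C4-C7 and C1-O9. C4-C1 drops to a single bond, and so does C7-O9. The carbon with chlorine and methyl stays double-bonded to C7 as drawn and ends up outside the ring. C1 keeps its own oxygen as a carbonyl group, and O9 now sits in the ring between C7 and C1.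

As drawn, from left to right, this step is a [2+2] cycloaddition of two ketenes to a 4-alkylidene beta-lactone (the diketene type).

What would one expect from these structures alone? The forecaster reasoned that each ketene would offer an electrophilic central carbon and a nucleophilic, enolate-like terminal carbon. It reasoned that the natural opening move would be attack of C4 on C7. That contact should push negative charge onto O9 and leave C1 acylium-like. The forecaster concluded that closure of C1-O9 would be the collapse of that polarized species, so C4-C7 should change before C1-O9. The forecaster pictured one saddle point on a path in two stages: carbon-carbon bond formation would come first, and a flat drift would then carry O9 onto C1. The forecaster judged the transition state to be central, since C4-C7 would be partly made while the ring would still be open. The forecaster argued that the bromine would make C4 somewhat less nucleophilic and that the chlorine would make C7 more electrophilic. Those two effects should partly cancel in the barrier.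

Now the path, from the reactant end. Unless something else is named, an energy here is an electronic energy at B3LYP-D3(BJ)/def2-SVP in the gas phase, and a barrier is counted from the complex of the two partners. The charges are IAO charges and the bond orders are of Wiberg's kind, in the IAO basis.

Two contacts are worth watching all the way, C4-C7 and C1-O9. The place to read them is the saddle point.

At 31% of the stretch of the path in which the bonds change the electronic energy at B3LYP-D3(BJ)/def2-SVP in the gas phase is 19.6 kcal/mol above the complex of the two partners, with C4-C7 at 1.90 Å (bond order 0.47), C1-O9 at 2.40 Å (0.10).

How high is that saddle point? The calculation gives a barrier of 19.6 kcal/mol in electronic energy above the complex of the two partners at B3LYP-D3(BJ)/def2-SVP in the gas phase, and beside it a barrier of 19.8 kcal/mol in electronic energy above the complex of the two partners at ωB97M-V/def2-TZVP//B3LYP-D3(BJ)/def2-SVP in the gas phase.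

The blind forecast of 22.0 kcal/mol for the barrier in electronic energy above the complex of the two partners at B3LYP-D3(BJ)/def2-SVP in the gas phase was 2.4 kcal/mol too high.

Its place on the path: the blind forecast that the transition state would be central does not hold: judged by how far the bond changes have come, the transition state is early.

Do the two bonds change together or one after the other? At the transition state, C4-C7 is further along than C1-O9. C4-C7 reaches half of its change at 32% of the stretch of the path in which the bonds change, and C1-O9 reaches half of its change at 63% of that stretch.

The blind forecast that C4-C7 would change before C1-O9 along the path holds: along the path C4-C7 changes before C1-O9.

And how many stages does the path have? The forecast that the path would run in two stages does not hold: the path has a single stage.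

Next I check the same two contacts, C4-C7 and C1-O9, near the close of the stretch.

At 98% of the stretch of the path in which the bonds change the electronic energy at B3LYP-D3(BJ)/def2-SVP in the gas phase is 14.8 kcal/mol below the complex of the two partners, with C4-C7 at 1.52 Å (bond order 0.97), C1-O9 at 1.42 Å (0.92).

The point at 98% of that stretch is not the path's end: its energy stands 18.8 kcal/mol above the minimum at the product end of the path.

Overall the step has a reaction energy in electronic energy between the minima at the two ends of the path at B3LYP-D3(BJ)/def2-SVP in the gas phase that comes to -33.6 kcal/mol.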